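The bonds to make and break come first. In `O=[CH:4][O:3]C[CH:8]=[O:2]>>O=[CH:4][O:2][C@H:8]1C[O:3]1`, C8-O3 forms, O2-C4 forms and O3-C4 breaks, while O2-C8 drops to a single bond. Read it the way you read any scheme on a whiteboard. On the left, the formyl carbon C4 is bonded to O3, a methylene carbon links O3 to the aldehyde carbon C8, and O2 is the aldehyde oxygen. On the right, the formyl group stands on O2, and O3, C8 and the methylene carbon make a three-membered ring, an epoxide. So the formyl group changes oxygens and the ring closes in the same step. At the saddle point the reacting atoms form a ring of four atoms.

That saddle point and the minima on both sides were optimised at B3LYP-D3(BJ)/def2-SVP in the gas phase. Every other level here is a single point on those geometries. A synthetic chemist who meets a barrier in a paper has some plain questions. What does the level written beside the number do to it? How far apart do these levels put this one barrier? And how high is it at each of them? A word on bookkeeping: energies are given in electronic energy at B3LYP-D3(BJ)/def2-SVP in the gas phase, unless something else is named, and a barrier is counted from the minimum at the reactant end of the path.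

Take the shifts in turn, and start with B3LYP/def2-SVP. Set against B3LYP-D3(BJ)/def2-SVP, B3LYP/def2-SVP//B3LYP-D3(BJ)/def2-SVP moves the barrier, counted from the minimum at the reactant end of the path, by 0.0 kcal/mol, which counts as about the same, both in electronic energy in the gas phase. Next stands ωB97M-V/def2-TZVP, a name with a new functional and a new basis set. Set against B3LYP-D3(BJ)/def2-SVP, ωB97M-V/def2-TZVP//B3LYP-D3(BJ)/def2-SVP lowers the barrier, counted from the minimum at the reactant end of the path, by 1.3 kcal/mol, both in electronic energy in the gas phase.

Now the height of the climb for this formyl shift and ring closure, with the levels taken in the same order: on the geometries optimised at B3LYP-D3(BJ)/def2-SVP, the saddle point's and those of the minima on both sides, the barrier in electronic energy above the minimum at the reactant end of the path in the gas phase comes to 63.4 kcal/mol at B3LYP-D3(BJ)/def2-SVP, 63.4 kcal/mol at B3LYP/def2-SVP and 62.1 kcal/mol at ωB97M-V/def2-TZVP.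

That leaves the two ends of the path, the open-chain starting material and the epoxide. How far apart do those two minima lie? The calculation puts a reaction energy in electronic energy between the minima at the two ends of the path at B3LYP-D3(BJ)/def2-SVP in the gas phase that comes to 22.8 kcal/mol. Next comes a reaction energy in electronic energy between the minima at the two ends of the path at B3LYP/def2-SVP//B3LYP-D3(BJ)/def2-SVP in the gas phase that comes to 22.4 kcal/mol. The last entry is a reaction energy in electronic energy between the minima at the two ends of the path at ωB97M-V/def2-TZVP//B3LYP-D3(BJ)/def2-SVP in the gas phase that comes to 21.2 kcal/mol.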